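A: Shown `Fc1c(ccc(c1)N1C(O[C@H](C1)CNC(=O)C)=O)-c1cc(C(F)(F)F)c(cc1)C[N:2](CCC[CH2:7][Br:5])Cc1[nH]nnc1>>c1(N2C[C@H](CNC(=O)C)OC2=O)ccc(c(c1)F)-c1cc(C(F)(F)F)c(C[N+:2]2(Cc3cnn[nH]3)[CH2:7]CCC2)cc1.[Br-:5]`, the forecaster thought of charge. Two neutral centres would become a cation and an anion.

B: What class of step is this?

A: The change drawn is a ring closure in which an amine drives out bromide from its own chain. N2-C7 forms and C7-Br5 breaks. The new ring in the product has five atoms.

B: What did that charge mean for the barrier?

A: The forecaster reasoned that only attraction within the developing ion pair would pay for the separation. It expected that cost to show in the barrier. It also expected a late transition state with considerable ionic character on bromide.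

B: And what would ease the cost?

A: The forecaster argued that C7 should be accessible as an unhindered primary carbon. The tether should spare the loss of translational entropy, though freezing the chain should cost some free energy. The forecaster reasoned that an acidic triazole hydrogen could lean toward the departing bromide and lower the barrier. The nearby electron-poor aryl ring was thought to reduce the nucleophilicity of N2 slightly.

B: And the geometry of the transition state?

A: The forecaster pictured C7-Br5 strongly stretched in a late structure with separated charge. It expected N2-C7 to be fairly short.

B: So what comes out?

A: The origin of both energies and geometries is OrbMol v2, which is a neural network potential. Gas-phase free energy (low modes treated after Grimme, 298 K, 1 atm) is meant, counted from the minimum at the start of the path, unless noted. The step carries a 21.4 kcal/mol reaction energy, between the minima at either end, the products lying together as an ion pair.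

B: How high is the climb?

A: The computation shows a barrier of 34.7 kcal/mol. The blind forecast of 21.0 kcal/mol for the barrier lay 13.7 kcal/mol too low. The path started from one initial conformer.

B: Now the forming bond, N2-C7.

A: GFN2-xTB gave the Wiberg bond orders. The computed structure carries a bond order of 0.35 for N2-C7 at the saddle point. The distances to compare are N2-C7 measuring 1.54 Å at the end of the path and N2-C7 measuring 1.99 Å in the transition state. The forecast of 2.05 Å for N2-C7 was 0.06 Å too long.

B: And the breaking bond, C7-Br5?

A: Here the computed structure carries a bond order of 0.52 for C7-Br5. The optimised geometries give a C7-Br5 separation of 1.95 Å at the path's reactant end and C7-Br5 measuring 2.53 Å at the saddle point. The forecast of 2.60 Å for C7-Br5 turned out 0.07 Å too long. The potential was fitted to ωB97M-V with def2-TZVPD. The uphill reaction energy belongs to the gas phase. A polar solvent stabilises the ammonium and bromide ions, and there such a ring closure runs downhill.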